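I start where the forecaster started, with the drawing and its first thought: `O=[S:9]1(=O)[CH2:8][C:2](F)=[CH:4][C@@H:1]1c1ccccc1>>O=[S:9]=O.F[C:2](=[CH2:8])/[CH:4]=[CH:1]/c1ccccc1`. As drawn, from left to right, this step is a cheletropic loss of sulfur dioxide from a 3-sulfolene to a diene. The forecaster reasoned that the sulfur would leave with its two oxygens as one small molecule.

I read the drawing myself before going on. The ring has five atoms: S9, C8, C2, C4 and C1. S9 carries two oxygens. C8 is a bare methylene. C2 bears the fluorine and is double-bonded to C4. C1 bears the phenyl group. On the product side, S9 stands apart with its two oxygens. The other product is an open chain of C8, C2, C4 and C1, with the fluorine still on C2 and the phenyl group still on C1. Two bonds break: C8-S9 and C1-S9. C8-C2 rises to a double bond. C4-C1 rises to a double bond. C2-C4 drops to a single bond. That settles the bookkeeping.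

Now I retell the forecast. The forecaster judged the two breaking bonds unequal. The phenyl group on C1 should delocalize the character that develops at that carbon. C1-S9 should therefore stretch more readily and further than C8-S9. The forecaster pictured C1-S9 as clearly the longer of the two at the transition state. The forecaster thought the phenyl group would take a little off the barrier of the unsubstituted ring. Both bonds would have to be stretched at the transition state. The sulfur dioxide would still not be free, and the diene would not yet be planar. The forecaster concluded that the transition state would stand in the middle of the path.

Now the calculation, one question at a time. What does the path look like? The path runs in one stage.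

I take the bond on the methylene side. The calculation has C8-S9 at 1.85 Å at the reactant end of the path and C8-S9 at 2.13 Å at the transition state. The forecast of 2.30 Å for C8-S9 is 0.17 Å longer than the calculated value.

I move to the phenyl side. The optimised structures have C1-S9 at 1.89 Å at the reactant end of the path and C1-S9 at 2.44 Å at the transition state. The forecast of 2.55 Å for C1-S9 is 0.11 Å longer than the calculated value and counts as a hit. I put the two bonds next to each other: C1-S9 at the transition state, 2.44 Å, is longer than C8-S9, 2.13 Å.

Now the height of the climb. I fix the convention here: barriers are counted from the minimum at the reactant end of the path; unless something else is named they are given in electronic energy, in the gas phase, at ωB97M-V/def2-TZVP//B3LYP-D3(BJ)/def2-SVP. Keeping the structures of the saddle point and of the minima on both sides as B3LYP-D3(BJ)/def2-SVP gave them, the barrier in electronic energy above the minimum at the reactant end of the path in the gas phase is 14.6 kcal/mol at B3LYP-D3(BJ)/def2-SVP, 16.3 kcal/mol at B3LYP-D3(BJ)/6-31G(d), 18.3 kcal/mol at B3LYP-D3(BJ)/def2-TZVP, 25.6 kcal/mol at M06-2X/def2-TZVP and 28.0 kcal/mol at ωB97M-V/def2-TZVP. The blind forecast of 31.0 kcal/mol for the barrier in electronic energy above the minimum at the reactant end of the path at ωB97M-V/def2-TZVP//B3LYP-D3(BJ)/def2-SVP in the gas phase lies 3.0 kcal/mol over the calculated value.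

I note the far end of the path too, with a reaction energy of 9.5 kcal/mol in electronic energy between the minima at the two ends of the path at ωB97M-V/def2-TZVP//B3LYP-D3(BJ)/def2-SVP in the gas phase for the whole step. Does the medium move the barrier? Going from the gas phase to the SMD (solvation model based on density) continuum model of acetonitrile at B3LYP-D3(BJ)/def2-SVP, in electronic energy, moves the barrier, counted from the reactant at its lowest located minimum, by 0.0 kcal/mol, which counts as about the same. Next, going from the gas phase to the SMD (solvation model based on density) continuum model of toluene at B3LYP-D3(BJ)/def2-SVP, in electronic energy, moves the barrier, counted from the reactant at its lowest located minimum, by 0.2 kcal/mol, which counts as about the same.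

One question remains: how far has each bond come at the saddle point? I fix the terms: the charges are IAO charges and the bond orders are of Wiberg's kind, in the IAO basis, at B3LYP-D3(BJ)/def2-SVP. The two bonds to sulfur show C8-S9 with a bond order of 0.46 at the transition state and C1-S9 with a bond order of 0.28. The carbon chain shows C8-C2 with a bond order of 1.24, C4-C1 with a bond order of 1.32 and C2-C4 with a bond order of 1.49.

I check the charges atom by atom. The sulfur has 1.89 e on S9 at the reactant end of the path and 1.53 e on S9 at the transition state. The phenyl-bearing carbon has -0.27 e on C1 at the reactant end of the path and -0.14 e on C1 at the transition state. The methylene carbon has -0.46 e on C8 at the reactant end of the path and -0.41 e on C8 at the transition state.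

I turn the bond orders into progress. Here C8-S9 stands at 40% of its change in bond order, and C1-S9 stands at 60% of its change in bond order. On average the two breaking bonds stand at 50% of their change in bond order, with a synchronicity of 0.79 at the transition state. The blind forecast that the transition state would be central holds: this is a central transition state.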